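In `Clc1cc(Cl)c[n:5]c1.C1CC1[C:3](=[O:1])[O:2][OH:8]>>Clc1cc(Cl)c[n+:5]([O-:8])c1.C1CC1[C:3]([OH:1])=[O:2]` the bonds to make are N5-O8 and H8-O1, and the bonds to break are O8-H8 and O8-O2. The step drawn here, read from left to right, is an oxidation of a pyridine at nitrogen to its N-oxide by a peracid. The pyridine, `Clc1c[n:5]cc(Cl)c1`, is a six-membered ring with one nitrogen, N5, and two chlorine atoms. N5 carries nothing beyond its two ring bonds and has no formal charge. Both ring carbons next to N5 carry hydrogen, each chlorine stands on the carbon beyond one of them, and a further ring carbon bearing hydrogen lies between the two chlorine-bearing carbons. The peracid, `[O:1]=[C:3]([O:2][OH:8])C1CC1`, has a cyclopropane, a three-membered carbon ring, attached to C3. C3 carries a double bond to O1 and a single bond to O2, O2 is joined to O8, and O8 carries H8. H8 and O1 belong to the same molecule, the peracid, and O8 is the oxygen that has to pass to N5. What is new in `[O-:8][n+:5]1cc(Cl)cc(Cl)c1` is the N5-O8 bond, with a formal positive charge on N5 and a formal negative charge on O8. What is new in `[O:2]=[C:3]([OH:1])C1CC1` is the H8-O1 bond, which makes O1 the hydroxyl oxygen on C3. In that acid, C3-O1 drops to a single bond, O2-C3 rises to a double bond, and O2 is bonded to C3 alone. On geometries from B3LYP-D3(BJ)/def2-SVP throughout: electronic energies in the gas phase, with barriers from the separated molecules. Between B3LYP-D3(BJ)/def2-SVP and B3LYP-D3(BJ)/def2-TZVP this step's barrier moves by +2.0 kcal/mol: from 15.8 kcal/mol to 17.8 kcal/mol. In its class 58 steps are computed alike, median move +1.5 kcal/mol; between +1.1 kcal/mol and +3.0 kcal/mol fall eight of ten moves: this step lies inside that span. For a next step of this class computed alike, add the class's median to its barrier at B3LYP-D3(BJ)/def2-SVP and allow 1.5 kcal/mol either way for the barrier at B3LYP-D3(BJ)/def2-TZVP: the sum lay that near in eight of ten or more of the steps counted. If nothing is added, this step's barrier at B3LYP-D3(BJ)/def2-SVP is 2.0 kcal/mol off the one at B3LYP-D3(BJ)/def2-TZVP; the class's median added gives a sum of 17.3 kcal/mol, 0.5 kcal/mol away: within the allowance. The 58 steps counted do not include this step.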